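`Br[C:1]([CH:2]=[CH2:8])=[CH2:9].C[N:4]=[O:6]`

Bonds to make: C9-N4 forms, and C8-O6 forms. The remaining changes are in bonds already there. C1-C2 rises to a double bond. C9-C1 drops to a single bond, C2-C8 drops to a single bond, and N4-O6 drops to a single bond. No bond breaks outright. The whole change, with labels on the reacting atoms, is `Br[C:1]([CH:2]=[CH2:8])=[CH2:9].C[N:4]=[O:6]>>C[N:4]1[CH2:9][C:1](Br)=[CH:2][CH2:8][O:6]1`.

One partner is the diene `C=CC(=C)Br`, labelled `Br[C:1]([CH:2]=[CH2:8])=[CH2:9]`. It is a chain of four carbons, running C9, C1, C2, C8, with a double bond at each end and a bromine on C1. C9 and C8 are the two methylene ends, each with two hydrogens and no other group. C2 carries one hydrogen. The bromine therefore sits on an inner carbon of the chain, directly next to C9 and one carbon along from C8 by way of C2.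

The other partner is nitrosomethane, `CN=O`, labelled `C[N:4]=[O:6]`. N4 carries a methyl group and is double-bonded to O6, and O6 has no other neighbour. So the one group on this partner stands on a reacting atom, at the nitrogen end.

At the transition state the reacting atoms form a ring of six atoms, on the endo path.

The product is `CN1CC(Br)=CCO1`, labelled `C[N:4]1[CH2:9][C:1](Br)=[CH:2][CH2:8][O:6]1`. Its ring has six members, and going round it they are N4, C9, C1, C2, C8 and O6, with nitrogen and oxygen joined to each other. The methyl group stays on N4, outside the ring. The bromine stays on C1, which is now one end of the single ring double bond, and C2, with its one hydrogen, is the other end. C9 and C8 are now ring methylene groups, C9 next to nitrogen and C8 next to oxygen.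

A card of this reaction's class is counted over 34 reactions that we have computed ourselves, each with a path that joins its two ends; each is, as drawn, a hetero-Diels-Alder reaction of a diene with a heterodienophile; all of them are computed here along the path that takes the endo approach, form pairings other than those of a cyclopentadiene, a furan, butadiene, a 1-substituted open-chain diene or a 2-substituted open-chain diene with an aliphatic aldehyde, and have 7 to 9 non-hydrogen atoms in all. At ωB97M-V/def2-TZVP//B3LYP-D3(BJ)/def2-SVP in the gas phase, all energies are electronic; a barrier counts from the separated molecules. On the card the middle eight tenths of the barriers run from 11.8 kcal/mol to 19.4 kcal/mol, around a median of 13.6 kcal/mol. With each member left out in turn, the median of the others misses its barrier by 2.8 kcal/mol on the mean and comes within two kcal/mol for 59% of them. Made without this reaction, the estimate is 13.6 kcal/mol. Computed for this reaction itself, the barrier is 12.2 kcal/mol. That lies inside the span of the card's middle eight tenths. The estimate missed by 1.4 kcal/mol, too high; that is smaller than the card's mean error of 2.8 kcal/mol. At the saddle point, C9-N4: between 1.66 Å and 1.97 Å in eight of ten of the card's reactions, 1.93 Å by the card's estimate, 1.95 Å in the calculation; C8-O6: between 2.06 Å and 2.64 Å in eight of ten of the card's reactions, 2.56 Å by the card's estimate, 2.65 Å in the calculation. The saddle point is early, judged by how far the bond changes have come.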